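A methyl group sits on a positively charged nitrogen, and a negatively charged nitrogen stands two bonds away from it, in the step `[H]/N=[N+:3](/[C:4]([NH-:5])=[CH2:9])[CH3:6]>>[H]/N=[N:3]/[C:4]([NH:5][CH3:6])=[CH2:9]`. In this step a carbon-nitrogen bond forms and a carbon-nitrogen bond breaks; the steps of its class, steps that start from one molecule, taken from two public data sets and computed anew, all share this pattern of bonds between the same elements. Of a structure only the changing bonds, and which of them have an atom in common, decide on membership; 9 non-hydrogen atoms is the largest member's size.

What is the reactant? It is one neutral molecule that carries two opposite formal charges. N3 holds the positive charge and has three neighbours: the methyl carbon C6, the carbon C4, and a terminal nitrogen that bears one hydrogen and is joined to N3 by a double bond. C4 also has three neighbours: N3, N5 and the methylene end C9, which it holds by a double bond. N5 holds the negative charge, bears one hydrogen and is bonded to C4.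

Which bonds change, and between which atoms? C6-N3 breaks and C6-N5 forms in the same step. The methyl carbon C6 passes from N3 to N5, the two nitrogens bonded to C4.

What is new in the product? The new bond is C6-N5. N5 now bears the methyl group and one hydrogen, N3 has two neighbours, C4 and the terminal nitrogen, and both nitrogens are drawn neutral.

Measured from the minimum at the reactant end of the path, the two barriers share one level, B3LYP-D3(BJ)/def2-SVP, which also gave geometries and harmonic frequencies; the gas counts as ideal, 1 atm, 298.15 K; in this class one molecule passes through the saddle point. The Gibbs free energy of activation is the electronic barrier plus the changes in zero-point energy and thermal enthalpy, plus the entropy term, which is minus the temperature times the change in entropy. For this step the calculation gives 40.9 kcal/mol in electronic energy and 38.2 kcal/mol in free energy: its correction is -2.7 kcal/mol. -0.3 kcal/mol is the entropy term by itself: translation and nearly all rotation of the single molecule carry through to the saddle point unchanged. In the 49 steps counted for this class the median correction is -1.8 kcal/mol, four in five from -3.2 kcal/mol to -1.0 kcal/mol; this step's correction lies inside that range. With 1.8 kcal/mol taken off, the electronic barrier met the barrier in free energy within 1.4 kcal/mol in at least four of five counted steps; the same serves for a further step of the class. For this step the median correction gives 39.1 kcal/mol, the computed barrier 38.2 kcal/mol: a gap of 0.9 kcal/mol, inside the margin.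

How often such an estimate holds was counted on some computed cases of the class; for further cases it may hold less often.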